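In `O/[CH:4]=[CH:9]/[OH:8]` two carbons share a double bond, and each of them carries a hydroxyl group and a hydrogen. C9 holds H9 and the oxygen O8; its neighbour C4 holds the other hydroxyl group and a hydrogen of its own. The molecule is drawn without formal charges.

What has to change to reach `[H]/[O+:8]=[C-:9]/[CH2:4]O`? H9 leaves C9 and ends on C4: C9-H9 breaks, and C4-H9 forms. In the product C4 is a saturated carbon with two hydrogens and its hydroxyl group. C9 keeps only two neighbours, C4 and O8, and is drawn with a negative formal charge next to a positive one on O8. In the drawing C9-C4 drops to a single bond, and C9-O8 rises to a double bond.

Which atoms take part in the shift itself? H9 moves between two carbons that are bonded to each other, so at the saddle point the reacting atoms H9, C9 and C4 form a ring of three atoms.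

How high is the barrier for moving a hydrogen in this way, and how far does the number depend on the level that supplies it? One convention comes before any energy: barriers are counted from the minimum at the reactant end of the path; unless something else is named they are given in electronic energy, in the gas phase, at B3LYP-D3(BJ)/def2-SVP. That level is also the one at which the saddle point and the minima on both sides were optimised; every other level named below is a single point on those structures.

What do the four levels give for the climb? Computed side by side, the barrier in electronic energy above the minimum at the reactant end of the path in the gas phase, always with the saddle point and the minima on both sides as optimised at B3LYP-D3(BJ)/def2-SVP, comes to 61.3 kcal/mol at B3LYP-D3(BJ)/def2-SVP, 61.1 kcal/mol at B3LYP/def2-SVP, 60.6 kcal/mol at M06-2X/def2-TZVP and 58.7 kcal/mol at ωB97M-V/def2-TZVP.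

What does leaving out the dispersion term of the geometry's own level do to this number? Set against B3LYP-D3(BJ)/def2-SVP, B3LYP/def2-SVP//B3LYP-D3(BJ)/def2-SVP moves the barrier, counted from the minimum at the reactant end of the path, by 0.1 kcal/mol, which counts as about the same, both in electronic energy in the gas phase.

Next in line is the first of the two levels with another basis set. Set against B3LYP-D3(BJ)/def2-SVP, M06-2X/def2-TZVP//B3LYP-D3(BJ)/def2-SVP moves the barrier, counted from the minimum at the reactant end of the path, by 0.7 kcal/mol, which counts as about the same, both in electronic energy in the gas phase.

The remaining level is taken the same way. Set against B3LYP-D3(BJ)/def2-SVP, ωB97M-V/def2-TZVP//B3LYP-D3(BJ)/def2-SVP lowers the barrier, counted from the minimum at the reactant end of the path, by 2.6 kcal/mol, both in electronic energy in the gas phase.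

Where does the product end of the path lie? At the geometry's own level the calculation finds a reaction energy in electronic energy between the minima at the two ends of the path at B3LYP-D3(BJ)/def2-SVP in the gas phase that comes to 44.5 kcal/mol.

And for the level that was taken up just before? There the two minima are separated by a reaction energy in electronic energy between the minima at the two ends of the path at ωB97M-V/def2-TZVP//B3LYP-D3(BJ)/def2-SVP in the gas phase that comes to 40.1 kcal/mol.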